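Question: what barrier and what reaction energy does each level of theory give for the step below on one set of optimised structures, and how far does each barrier stand from the barrier at the level that produced those structures?

The step as drawn is `C[C:13]1=[CH:7][CH2:5][CH2:1][CH:8]=[C:6]1F.CN1C(=O)[CH:9]=[CH:11]C1=O>>C[c:13]1[cH:7][cH:5][cH:1][cH:8][c:6]1F.CN1C(=O)[CH2:9][CH2:11]C1=O`. In the six-membered ring of `C[C:13]1=[CH:7][CH2:5][CH2:1][CH:8]=[C:6]1F`, the neighbouring ring carbons C5 and C1 carry the two hydrogens that move, H5 on C5 and H1 on C1. C5 is bonded to C7, which is double-bonded to C13, and C13 bears a methyl group. C1 is bonded to C8, which is double-bonded to C6, and C6 bears a fluorine atom. In the five-membered ring of `CN1C(=O)[CH:9]=[CH:11]C1=O`, C9 and C11 are joined by a double bond, and each of them is bonded to a carbonyl carbon. The ring nitrogen sits between the two carbonyl carbons and bears a methyl group. H5-C5 and C1-H1 break, H5-C9 and H1-C11 form, and C9-C11 drops to a single bond.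

As drawn, from left to right, this step is a transfer of two hydrogens from a dihydroarene to an alkene, drawn as one step.

The saddle point and the minima on both sides were optimised at B3LYP-D3(BJ)/def2-SVP, and every other level is a single point on those geometries. How high is the saddle point at the level of the geometries? What does each other level give on the same structures? And how far does each of them stand from the level of the geometries?

The setting, unless another is named: electronic energy, B3LYP-D3(BJ)/def2-SVP, the gas phase, with a barrier measured from the separated molecules. The starting figure for this step is a barrier that comes to 14.3 kcal/mol in electronic energy above the separated molecules at B3LYP-D3(BJ)/def2-SVP in the gas phase.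

Changing the basis set alone, the same geometries give a barrier that comes to 16.9 kcal/mol in electronic energy above the separated molecules at B3LYP-D3(BJ)/6-31G(d)//B3LYP-D3(BJ)/def2-SVP in the gas phase. A second functional enters with the basis set of the geometries, and on those geometries it shows a barrier that comes to 11.4 kcal/mol in electronic energy above the separated molecules at PBE0-D3(BJ)/def2-SVP//B3LYP-D3(BJ)/def2-SVP in the gas phase. That functional with another basis set has a barrier that comes to 15.9 kcal/mol in electronic energy above the separated molecules at PBE0-D3(BJ)/def2-TZVP//B3LYP-D3(BJ)/def2-SVP in the gas phase. The remaining level on those geometries carries a barrier that comes to 23.5 kcal/mol in electronic energy above the separated molecules at M06-2X/6-311+G(d,p)//B3LYP-D3(BJ)/def2-SVP in the gas phase.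

Now the reaction energies. The calculation starts here from a -42.2 kcal/mol reaction energy in electronic energy between the separate, relaxed molecules of the two sides at B3LYP-D3(BJ)/def2-SVP in the gas phase. The level with the changed basis set has a -42.1 kcal/mol reaction energy in electronic energy between the separate, relaxed molecules of the two sides at B3LYP-D3(BJ)/6-31G(d)//B3LYP-D3(BJ)/def2-SVP in the gas phase. The second functional has a -43.3 kcal/mol reaction energy in electronic energy between the separate, relaxed molecules of the two sides at PBE0-D3(BJ)/def2-SVP//B3LYP-D3(BJ)/def2-SVP in the gas phase. With its other basis set comes a -42.7 kcal/mol reaction energy in electronic energy between the separate, relaxed molecules of the two sides at PBE0-D3(BJ)/def2-TZVP//B3LYP-D3(BJ)/def2-SVP in the gas phase. The remaining level has a -42.0 kcal/mol reaction energy in electronic energy between the separate, relaxed molecules of the two sides at M06-2X/6-311+G(d,p)//B3LYP-D3(BJ)/def2-SVP in the gas phase.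

The shifts of the barrier remain, taken in the same order. For the changed basis set, going from B3LYP-D3(BJ)/def2-SVP to B3LYP-D3(BJ)/6-31G(d)//B3LYP-D3(BJ)/def2-SVP, in electronic energy in the gas phase, raises the barrier, counted from the separated molecules, by 2.6 kcal/mol. For the second functional, going from B3LYP-D3(BJ)/def2-SVP to PBE0-D3(BJ)/def2-SVP//B3LYP-D3(BJ)/def2-SVP, in electronic energy in the gas phase, lowers the barrier, counted from the separated molecules, by 2.9 kcal/mol. With its other basis set, going from B3LYP-D3(BJ)/def2-SVP to PBE0-D3(BJ)/def2-TZVP//B3LYP-D3(BJ)/def2-SVP, in electronic energy in the gas phase, raises the barrier, counted from the separated molecules, by 1.6 kcal/mol. Finally, going from B3LYP-D3(BJ)/def2-SVP to M06-2X/6-311+G(d,p)//B3LYP-D3(BJ)/def2-SVP, in electronic energy in the gas phase, raises the barrier, counted from the separated molecules, by 9.2 kcal/mol.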